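`CC[C:1]#[C:6]CC.C[B:7](Cl)[Cl:4]`

Notes to self on one saddle point and its many barriers. C1 and C6 are the two alkyne carbons, and each carries an ethyl group. B7 carries a methyl group and two chlorines, and one of those chlorines is Cl4. The step as drawn: `CC[C:1]#[C:6]CC.C[B:7](Cl)[Cl:4]>>CC/[C:1](=[C:6](\CC)[Cl:4])[B:7](C)Cl`. The step drawn here, read from left to right, is a haloboration of an alkyne, boron and the halogen adding to one side over four centres. Reading the two sides against each other, C1-B7 forms, C6-Cl4 forms and B7-Cl4 breaks. C1-C6 is drawn triple on the left and double on the right. On the product side, C1 holds its ethyl group and boron, C6 holds its ethyl group and Cl4, and boron keeps its methyl group and the other chlorine.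

How high is the barrier of this step? How far does that number move with the kind of energy quoted? What do other levels give on the same geometries? Where does the step end?

What follows is electronic energy at ωB97M-V/def2-TZVP on geometries from B3LYP-D3(BJ)/def2-SVP in the gas phase, with each barrier counted from the separated molecules, wherever nothing else is named. On that footing the step has an 11.2 kcal/mol barrier in electronic energy above the separated molecules at ωB97M-V/def2-TZVP//B3LYP-D3(BJ)/def2-SVP in the gas phase.

Now the kinds of energy, one at a time. With the zero-point term in, the step has a 12.0 kcal/mol barrier in electronic energy with zero-point energy above the separated molecules at ωB97M-V/def2-TZVP//B3LYP-D3(BJ)/def2-SVP in the gas phase. At B3LYP-D3(BJ)/def2-SVP in the gas phase, electronic energy with zero-point energy in place of electronic energy moves the barrier, counted from the separated molecules, by 0.8 kcal/mol: the two values count as about the same. Enthalpy is next, with an 11.3 kcal/mol barrier in enthalpy above the separated molecules at ωB97M-V/def2-TZVP//B3LYP-D3(BJ)/def2-SVP in the gas phase. At B3LYP-D3(BJ)/def2-SVP in the gas phase, enthalpy in place of electronic energy moves the barrier, counted from the separated molecules, by 0.1 kcal/mol: the two values count as about the same.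

Free energy comes after that, and the step carries a 26.8 kcal/mol barrier in free energy (harmonic, 1 atm) above the separated molecules at ωB97M-V/def2-TZVP//B3LYP-D3(BJ)/def2-SVP in the gas phase. At B3LYP-D3(BJ)/def2-SVP in the gas phase, free energy (harmonic, 1 atm) in place of electronic energy raises the barrier, counted from the separated molecules, by 15.6 kcal/mol. Swapping the treatment of the low modes, the quoted number becomes a 26.2 kcal/mol barrier in free energy (low modes after Grimme, 1 atm) above the separated molecules at ωB97M-V/def2-TZVP//B3LYP-D3(BJ)/def2-SVP in the gas phase. At B3LYP-D3(BJ)/def2-SVP in the gas phase, free energy (low modes after Grimme, 1 atm) in place of electronic energy raises the barrier, counted from the separated molecules, by 15.0 kcal/mol.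

The standard state of a free energy for dissolved species is the fixed concentration of each species that the quoted value refers to. Changing that choice, the step shows a 24.9 kcal/mol barrier in free energy (harmonic, 1 M) above the separated molecules at ωB97M-V/def2-TZVP//B3LYP-D3(BJ)/def2-SVP in the gas phase. At B3LYP-D3(BJ)/def2-SVP in the gas phase, free energy (harmonic, 1 M) in place of electronic energy raises the barrier, counted from the separated molecules, by 13.7 kcal/mol. Changing both choices, the step shows a 24.3 kcal/mol barrier in free energy (low modes after Grimme, 1 M) above the separated molecules at ωB97M-V/def2-TZVP//B3LYP-D3(BJ)/def2-SVP in the gas phase. At B3LYP-D3(BJ)/def2-SVP in the gas phase, free energy (low modes after Grimme, 1 M) in place of electronic energy raises the barrier, counted from the separated molecules, by 13.1 kcal/mol.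

Back to bare electronic energy, now with the geometries held and the level swapped. One set of structures, the saddle point and the minima on both sides as optimised at B3LYP-D3(BJ)/def2-SVP, gives a barrier in electronic energy above the separated molecules in the gas phase of 7.4 kcal/mol at B3LYP-D3(BJ)/def2-SVP, 11.2 kcal/mol at B3LYP-D3(BJ)/def2-TZVP, 11.4 kcal/mol at ωB97X-D/6-311+G(d,p), 9.7 kcal/mol at ωB97X-D/def2-SVP and 11.2 kcal/mol at ωB97M-V/def2-TZVP. Set against the level that made the geometries, in electronic energy in the gas phase, the change from B3LYP-D3(BJ)/def2-SVP to B3LYP-D3(BJ)/def2-TZVP//B3LYP-D3(BJ)/def2-SVP raises the barrier, counted from the separated molecules, by 3.8 kcal/mol. For the other functional with the small basis, in electronic energy in the gas phase, the change from B3LYP-D3(BJ)/def2-SVP to ωB97X-D/def2-SVP//B3LYP-D3(BJ)/def2-SVP raises the barrier, counted from the separated molecules, by 2.3 kcal/mol. For that functional with the Pople basis, in electronic energy in the gas phase, the change from B3LYP-D3(BJ)/def2-SVP to ωB97X-D/6-311+G(d,p)//B3LYP-D3(BJ)/def2-SVP raises the barrier, counted from the separated molecules, by 4.0 kcal/mol.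

Last question, where the step leads. The step shows a -2.8 kcal/mol reaction energy in electronic energy between the minima at the two ends of the path at B3LYP-D3(BJ)/def2-SVP in the gas phase. The step also shows a -2.2 kcal/mol reaction energy in electronic energy between the minima at the two ends of the path at ωB97M-V/def2-TZVP//B3LYP-D3(BJ)/def2-SVP in the gas phase.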